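A: Start with `[CH2:7]=[CH:3][C@H:8](c1ccoc1)[N+:9](C)(C)[O-:6]`. C8 carries the positively charged N9, a vinyl group made of C3 and C7, and a 3-furyl ring. N9 also bears two methyl groups and the negatively charged O6.
B: And the partner?
A: `[CH2:7]=[CH:3][C@H:8](C(C)C)[N+:9](C)(C)[O-:6]` has the same nitrogen and the same vinyl group on C8, with an isopropyl group in place of the ring. That is the one change.
B: What happens to these atoms?
A: The step as drawn for the 3-furyl member is `C[N+:9](C)([C@@H:8](c1ccoc1)[CH:3]=[CH2:7])[O-:6]>>C[N:9](C)[O:6][CH2:7]/[CH:3]=[CH:8]\c1ccoc1`. C7-O6 forms and C8-N9 breaks. C3-C8 rises to a double bond, and C7-C3 drops to a single bond.
B: The varied group sits directly on an atom that loses a bond. What did the blind forecast make of that?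
A: The forecaster reasoned that C8 would develop some electron deficiency while becoming an alkene carbon. It expected the 3-furyl ring to feed density toward C8 and to conjugate with the emerging double bond. The forecaster judged that the isopropyl group would offer only weak donation and no conjugation. It expected the 3-furyl member to have the lower barrier, and it guessed a size for the gap.
B: Now the energies.
A: Here the level is ωB97M-V/def2-TZVP//B3LYP-D3(BJ)/def2-SVP in the gas phase, energies are told in electronic energy and a barrier is measured from the reactant at its lowest located minimum, save where something else is named. The blind forecast that the 3-furyl member would have the lower barrier holds: the barrier in electronic energy above the reactant at its lowest located minimum at ωB97M-V/def2-TZVP//B3LYP-D3(BJ)/def2-SVP in the gas phase for the isopropyl member, 25.3 kcal/mol, is higher than that for the 3-furyl member, 23.4 kcal/mol. On the size of the gap, the blind forecast of 2.5 kcal/mol for the gap by which the 3-furyl member would lie below the other, both barriers taken in electronic energy above the reactant at its lowest located minimum at ωB97M-V/def2-TZVP//B3LYP-D3(BJ)/def2-SVP in the gas phase, came out 0.6 kcal/mol too large, which counts as a hit.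
B: Give me the difference itself, member against member.
A: In the calculation, the barrier in electronic energy above the reactant at its lowest located minimum at ωB97M-V/def2-TZVP//B3LYP-D3(BJ)/def2-SVP in the gas phase of the 3-furyl member lies 1.9 kcal/mol below that of the isopropyl member.
B: Then to the transition states. How far has each bond come?
A: One definition goes first: by bond order is meant the Wiberg bond order in the IAO basis, at B3LYP-D3(BJ)/def2-SVP. The transition state is early in both members.
B: The varied group stands on C8, and C8-N9 is the breaking bond at that carbon. What are the distances?
A: The optimised structures show lengths of 2.45 Å for C7-O6 and 2.21 Å for C8-N9 at the transition state of the 3-furyl member and lengths of 2.35 Å for C7-O6 and 2.19 Å for C8-N9 at the transition state of the isopropyl member. The two members are about the same in the C8-N9 distance, the share of its change in bond order that C7-O6 has made and the share of its change in bond order that C8-N9 has made, all at the transition state.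
B: Then the forming bond, C7-O6, at the vinyl end.
A: C7-O6 at the transition state of the 3-furyl member, 2.45 Å, is longer than that bond at the transition state of the isopropyl member, 2.35 Å.
B: Within each member, how do the two bonds stand against each other?
A: At the transition state of the 3-furyl member, C7-O6 is less advanced than C8-N9, and C8-N9 is further along than C7-O6 at the transition state of the isopropyl member.
B: Where does the step end?
A: The reaction energy in electronic energy between the reactant and the product, each at its lowest located minimum at ωB97M-V/def2-TZVP//B3LYP-D3(BJ)/def2-SVP in the gas phase for the 3-furyl member, -12.7 kcal/mol, is higher than that for the isopropyl member, -14.2 kcal/mol.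
B: Does the C7-O6 distance at the transition state go along with the barrier here?
A: In this pair the lower barrier in electronic energy above the reactant at its lowest located minimum at ωB97M-V/def2-TZVP//B3LYP-D3(BJ)/def2-SVP in the gas phase goes with the longer C7-O6 distance at the transition state.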